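How high is the barrier for this gold step, and what can I read off before any energy turns up? Here is the step: `[Au+:5]<-1(<-[C:2]2N(C(=C(N2C)C)C)C)<-[C:1](c2c([NH2:3])ccc(c2)S(=O)(=O)NC(=O)c2ccc(cc2)C)#[C:4]1C>>[Au:5]([C:1]1=[C:4](C)[NH2+:3]c2ccc(S(=O)(NC(c3ccc(C)cc3)=O)=O)cc21)<-[C:2]1N(C)C(C)=C(C)N1C`. The neural network potential OrbMol v2 yielded the geometries and energies. First, the metal. Au5 holds the alkyne through C1 and C4 in one side-on hold, and the carbene carbon C2 is its other partner. In the starting complex Au5 bears a tetramethyl imidazolylidene carbene. C2 sits between the ring nitrogens of that five-membered ring. Now the alkyne: C4 carries a methyl group, and C1 sits on a benzene ring. The ring carbon next to that attachment point carries the amino nitrogen N3. Across the ring from N3 hangs a sulfonyl group, whose nitrogen bears a hydrogen and a benzoyl group with a methyl group across its own ring. What happens here is the attack of an ortho heteroatom on an aryl alkyne bound to gold. As the drawing has it, C4-N3 forms, and Au5-C4 breaks. In the end drawing, N3 has two hydrogens, and a new five-membered ring holds C1, C4, N3 and two benzene carbons, with Au5 on C1 and C2 on Au5.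

How far has N3 come at the saddle point? Does Au5 let go of C4 early? What happens to the alkyne and to the hold on C1 and C2?

Au5-C4 moves from 2.25 Å through 2.82 Å at the saddle point to 3.10 Å. At the transition state C4-N3 is 2.29 Å, at the end 1.53 Å. Au5-C1 passes from 2.23 Å through 2.09 Å at the saddle to 2.05 Å. C1-C4 is 1.23 Å at the start, 1.26 Å at the saddle point and 1.33 Å at the end. At the start the angle Au5-C1-C4 is 75°, at the saddle point 112°, at the end 132°. At the saddle point the angle C2-Au5-C1 is 171°, at the end 173°. Au5-C2 passes from 2.03 Å at the start to 2.04 Å at the saddle point and to 2.05 Å at the end.

Then the energies. OrbMol v2 approximates ωB97M-V/def2-TZVPD; a small network taught at this level on similar steps corrected its electronic energies. Zero-point energy is left out of the electronic energies. Barriers are counted from the first minimum, as gas-phase electronic energy. This step has an 18.6 kcal/mol barrier. The barrier comes from a single initial conformer. The end lies at -0.1 kcal/mol against the start, which counts as level. The system holds one positive charge in all, and the counterion was left out. The remaining steps of the cycle were left out.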